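`COc1ccccc1[N:9]=[N+:6]=[N-:8].C[C:2]#[C:7]Br>>COc1ccccc1-[n:9]1[n:6][n:8][c:7](Br)[c:2]1C`

`CC(C)(C)[N:9]=[N+:6]=[N-:8].C[C:2]#[C:7]Br>>CC(C)(C)[n:9]1[n:6][n:8][c:7](Br)[c:2]1C`

The two reactions drawn here belong to one class: read from left to right, each is a 1,3-dipolar cycloaddition of an azide to an alkyne.

Same in both: the alkyne, the azide chain and the bonds made. The alkyne has its triple bond at C2-C7, with a methyl group on C2 and a bromine atom on C7. The azide is a chain of three nitrogens, N9, N6 and N8, drawn with two double bonds, a formal plus charge on N6 and a formal minus charge on N8. Only N9 carries a substituent.

For the 2-methoxyphenyl member and the tert-butyl member alike, two new bonds form: N9-C2 and N8-C7. Nothing is drawn as breaking: C2-C7 and N6-N8 stay in place as bonds of the new ring. That ring has five atoms, running N9, N6, N8, C7, C2 and back to N9, so three nitrogens and two carbons.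

The one thing that differs is the substituent, and it sits directly on N9, the atom that takes on the new bond N9-C2. In the 2-methoxyphenyl member it is a benzene ring attached to N9 through one ring carbon, with a methoxy group on the neighbouring ring carbon. In the tert-butyl member it is a single carbon attached to N9 and bearing three methyl groups.

Each product is the five-membered ring, uncharged as drawn, with that substituent still on N9, N6 and N8 bare, and the methyl group and bromine atom on their original carbons.

The energies in both media rest on the geometries optimised in the gas phase; a gap is called only where it is larger than 1.0 kcal/mol; electronic energy and the level B3LYP-D3(BJ)/def2-SVP hold for every barrier here; for either member a barrier is the height above the separated molecules.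

In the gas phase the calculation gives 15.5 kcal/mol for the 2-methoxyphenyl member and 17.6 kcal/mol for the tert-butyl member; between the two lies a gap of 2.1 kcal/mol, the 2-methoxyphenyl member being the lower.

The 2-methoxyphenyl member comes to a barrier of 15.9 kcal/mol in a conductor-like polarizable continuum model of acetonitrile, the tert-butyl member to one of 18.4 kcal/mol, a gap of 2.5 kcal/mol with the 2-methoxyphenyl member as the lower.

From the gas phase to the conductor-like model of acetonitrile the 2-methoxyphenyl member's barrier moves by +0.4 kcal/mol and the tert-butyl member's by +0.8 kcal/mol; the tert-butyl member's barrier less the 2-methoxyphenyl member's makes a gap of +2.1 kcal/mol before the change and of +2.5 kcal/mol after, a move of 0.4 kcal/mol.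

Over 420 counted pairs, made of 327 reactions of this class, the sizes of the moves have these medians: 2.0 kcal/mol for a barrier, 0.3 kcal/mol for a gap; for eight of ten gaps the move is 0.8 kcal/mol or less; the order that is called in the gas phase, in 226 pairs, stands in the conductor-like model of acetonitrile in 185, is turned round in none and is too close to call in 41; this pair is one of those counted.

Should a further pair of this class come up, the estimate of the gap in the conductor-like model of acetonitrile is the gap in the gas phase, to within 0.8 kcal/mol in eight cases of ten; a barrier by itself moves by 2.0 kcal/mol in the median, at least twice as far as a gap (0.3 kcal/mol); the 0.8 kcal/mol comes from the spread of the gaps' moves and holds nothing of the error of the continuum model.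

Worked on this pair: a move of 0.4 kcal/mol, within the 0.8 kcal/mol that eight of ten keep; the order of the two holds, with the 2-methoxyphenyl member the lower in the gas phase as in the conductor-like model of acetonitrile.

How often such an estimate holds was counted on some computed cases of the class; for further cases it may hold less often.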